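Let us put both partners on the board and read what is drawn. The three-atom partner is `[CH:4]#[N+:1][NH-:3]`: C4 is a terminal carbon carrying one hydrogen, triply bonded to N1, which bears the formal positive charge, and N1 is bonded to N3, which carries one hydrogen and the formal negative charge. The other partner is `COC(=O)O[CH:8]=[CH2:9]`: a vinyl group in which C9 is the methylene end and C8 holds the oxygen of a methyl carbonate group. So of the two alkene carbons, one has only hydrogens on it and one has an oxygen substituent.

The product is `COC(=O)O[C@@H:8]1[NH:3][N:1]=[CH:4][CH2:9]1`, and the whole change is `[CH:4]#[N+:1][NH-:3].COC(=O)O[CH:8]=[CH2:9]>>COC(=O)O[C@@H:8]1[NH:3][N:1]=[CH:4][CH2:9]1`. We see a drawn ring of five atoms. C4-C9 forms and N3-C8 forms. The bond C4-N1 drops to a double bond and C9-C8 drops to a single bond. C8 ends up with the carbonate oxygen and the ring nitrogen N3 on it, and it is now a stereocentre. At the transition state the reacting atoms form a ring of five atoms.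

What is open? Where does the transition state lie on the path? How high is it? How long are the two new bonds at the points we visit, and do the bonds change in a single sweep or in separate episodes?

Two conventions, so that we all speak the same language. On energies: unless something else is named, an energy here is an electronic energy at B3LYP-D3(BJ)/def2-SVP in the gas phase, and a barrier is counted from the complex of the two partners. On the bonding measures: by bond order is meant the Wiberg bond order in the IAO basis, by charge the IAO charge.

Now we walk from the reactant end. We look at the two gaps, carbon to carbon and nitrogen to carbon, and at the energy there. The calculation finds that 3% into the stretch of the path in which the bonds change, the electronic energy at B3LYP-D3(BJ)/def2-SVP in the gas phase stands at 7.5 kcal/mol above the complex of the two partners; C4-C9 is 2.71 Å long (bond order 0.06), N3-C8 is 2.69 Å long (0.06).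

Next we ask where the top is. In the calculation, the transition state comes at 31% of the stretch of the path in which the bonds change. As for its character, judged by how far the bond changes have come, the transition state is early. How high is it? The climb comes out as a barrier of 12.0 kcal/mol in electronic energy above the complex of the two partners at B3LYP-D3(BJ)/def2-SVP in the gas phase. Beside it, on the same geometries, stands a barrier of 12.6 kcal/mol in electronic energy above the complex of the two partners at ωB97M-V/def2-TZVP//B3LYP-D3(BJ)/def2-SVP in the gas phase.

Then the question of the shape of the change. Here, along the path the bonds change in one stage. For each new bond we can mark its midpoint: C4-C9 reaches half of its change at 44% of the stretch of the path in which the bonds change, and N3-C8 reaches half of its change at 57% of that stretch.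

Past the top, we keep our eyes on the same two distances and their bond orders, and on where the energy now stands against the complex. On the product side of the path, 76% into the stretch of the path in which the bonds change, the electronic energy at B3LYP-D3(BJ)/def2-SVP in the gas phase stands at 25.0 kcal/mol below the complex of the two partners; C4-C9 is 1.65 Å long (bond order 0.92), N3-C8 is 1.97 Å long (0.72).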